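`CO[B:8](OC)[C@H:7]1[CH:2]=[CH:4][CH:1]=[C:9]1c1ccncc1>>CO[B:8](OC)[C:9]1(c2ccncc2)[CH:7]=[CH:2][CH:4]=[CH:1]1`

`CO[B:8](OC)[C@@H:7]1[CH:2]=[CH:4][CH:1]=[C:9]1C#N>>CO[B:8](OC)[C:9]1(C#N)[CH:7]=[CH:2][CH:4]=[CH:1]1`

As drawn, from left to right, either reaction is a [1,5]-sigmatropic shift of a boryl group around a cyclopentadiene ring.

Common to the 4-pyridyl member and the cyano member are the ring, the boron group and the bonds that change. Each reactant is a cyclopentadiene, a ring of five carbon atoms in which C7 is the one atom outside the double bonds. C7 carries a hydrogen and a dimethoxyboryl group, whose boron is B8. Going round the ring from C7, one meets C2, C4, C1 and C9, and C9 closes the ring back onto C7; the double bonds join C2 to C4 and C1 to C9.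

In each reaction, B8-C9 forms and B8-C7 breaks in the same step. C7 and C9 are neighbours in the ring, so the boron group passes from one ring carbon to the adjacent one. The double bonds of the ring are redrawn: C7-C2 rises to a double bond, C1-C4 rises to a double bond, C9-C1 drops to a single bond and C4-C2 drops to a single bond.

The one group that is changed stands on C9: a pyridine ring, attached through the carbon opposite its nitrogen, in the 4-pyridyl member, and a cyano group, attached through its carbon, in the cyano member. It thus sits directly on the atom that gains the bond to boron, and next to C7, the atom that loses it. Each product is again a cyclopentadiene, now with C9 as the ring atom outside the double bonds, holding both B8 and the changed group; the hydrogen stays on C7.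

No lower barrier is named where the two lie within 1.0 kcal/mol; the level and the medium stay the same throughout: B3LYP-D3(BJ)/def2-SVP, in the gas phase; the zero of both barriers is the reactant at its lowest located minimum; each structure is optimised at B3LYP-D3(BJ)/def2-SVP, and the harmonic frequencies are computed on it at the same level; for the free energies every molecule counts as an ideal gas at 1 atm and 298.15 K.

In electronic energy one finds a barrier of 21.9 kcal/mol for the 4-pyridyl member and of 18.9 kcal/mol for the cyano member; the cyano member's is the lower by 3.0 kcal/mol.

The 4-pyridyl member's barrier stands at 21.5 kcal/mol and the cyano member's at 18.7 kcal/mol in free energy; the cyano member's is the lower by 2.8 kcal/mol.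

From electronic energy to free energy the 4-pyridyl member's barrier moves by -0.4 kcal/mol and the cyano member's by -0.2 kcal/mol; the gap, the cyano member's barrier less the 4-pyridyl member's, goes from -3.0 kcal/mol to -2.8 kcal/mol: a move of 0.2 kcal/mol.

Over 71 counted pairs, made of 53 reactions of this class, by size, the median move is 0.6 kcal/mol for a barrier and 0.3 kcal/mol for a gap, and eight gaps of ten move by 0.7 kcal/mol or less; of the 45 pairs whose gap is called in electronic energy, the order in free energy is the same in 36, the reverse in none and too close to call in 9; this pair is among those counted.

For a further pair of this class, the gap in electronic energy carries over to free energy as it is, within 0.7 kcal/mol in eight cases of ten; a single barrier is another matter: its median move, 0.6 kcal/mol, is at least twice the gap's, 0.3 kcal/mol; these numbers leave aside how near the harmonic treatment comes to the truth.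

For this pair the gap's move is 0.2 kcal/mol: within the 0.7 kcal/mol that covers eight cases of ten; the order of the two holds, with the cyano member the lower in electronic energy as in free energy.

How often such an estimate holds was counted on some computed cases of the class; for further cases it may hold less often.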